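The step as drawn is `O=S(N[c:4]1ccc(CN2CCN(C(Cc3c4c(oc3)cccc4)=O)CC2)[cH:7][cH:1]1)(=O)c1ccc(cc1)C.[CH3:8]>>O=S(c1ccc(cc1)C)(N[C:4]1[C@@H:1]([CH3:8])[CH:7]C(CN2CCN(C(=O)Cc3c4c(cccc4)oc3)CC2)=CC=1)=O`.

The forecaster thought that a new bond should form at C1 and that the ring should give up its aromatic stabilization. It reasoned that no bond should break outright, and that the new bond should outweigh that loss. The forecaster judged the methyl radical small, highly reactive and unselective. The forecaster assumed that addition to plain benzene would serve as a baseline for the barrier. It reasoned that the unpaired electron would spread onto C4 and, mistakenly, onto the ring carbon bearing the alkyl group; that carbon is meta to C1, and the electron in fact spreads over C4, C7 and the carbon para to C1. On the forecaster's premise, the nitrogen and the alkyl group should each stabilize the radical slightly, and that should bring the barrier a little below the baseline. The forecaster also expected the large substrate to add dispersion attraction at the transition state, and that should pull the barrier down a little further. An exothermic addition should have an early transition state, and the forecaster expected C1-C8 to remain long there.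

What has to be known to test this? The drawing settles the class of the step.

In kind, the step is an attack of a small carbon radical at a carbon of a six-membered aromatic ring.

C1 carries a hydrogen and is bonded to C4 and C7, and C4 carries the sulfonamide nitrogen. In the product C1 carries C8 as well, and C7 is drawn as the radical carbon. C1-C8 forms, while C1-C7 and C4-C1 drop to single bonds.

Any energy needs its terms stated, and one convention serves here: barriers count from the separated molecules, in gas-phase electronic energy.

The neural network potential OrbMol v2 yielded both geometries and energies.

How high is the climb? The computation returns a barrier of 7.1 kcal/mol. The path started from one starting conformer.

The blind forecast of 8.0 kcal/mol for the barrier lay 0.9 kcal/mol too high.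

And what separates the two sides of the step? Computed for the whole step, the figure is a -18.2 kcal/mol reaction energy, between the separated, relaxed molecules of the two sides.

Energies alone leave the geometry open, so what do the two ring bonds measure in each picture? The optimised structures have a C1-C7 separation of 1.38 Å at the path's reactant end and C4-C1 measuring 1.39 Å in the path's first minimum. Next come C1-C7 measuring 1.41 Å in the transition structure and C4-C1 measuring 1.42 Å at the transition state. Then come C1-C7 measuring 1.50 Å at the product end and C4-C1 measuring 1.50 Å in the path's last minimum.

What remains is the new bond itself. In the calculation the pictures give a C1-C8 length of 1.55 Å at the path's product end, and the remaining figure is C1-C8 measuring 2.18 Å at the saddle.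

The forecast of 2.28 Å for C1-C8 lay 0.10 Å too long. The potential approximates ωB97M-V in def2-TZVPD. A correction fitted to DFT on similar steps raised the energy of the separated reactants by four tenths of a kcal/mol.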